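Question: which bonds does the step `CC[S@@:6](=O)[O:8][CH2:9][CH:7]=[CH2:3]>>CC[S@:6](=O)([CH2:3][CH:7]=[CH2:9])=[O:8]` make and break, and what does the calculation give for its barrier?

The step drawn here, read from left to right, is a [2,3] rearrangement of an allyl sulfinate to an allyl sulfone.

The bond to be made is C3-S6 and the bond to be broken is C9-O8. The reactant is an allyl sulfinate: S6 carries an ethyl group, a doubly bonded oxygen without a label, and O8, and O8 is joined to the methylene carbon C9 of the allyl chain. C3 is the methylene end of the double bond C3-C7, and C7 carries one hydrogen. C3-C7 drops to a single bond, C7-C9 rises to a double bond, and O8-S6 rises to a double bond. The product is a sulfone: S6 carries the ethyl group, two doubly bonded oxygens and C3, and C9 is now the methylene end of the chain. At the saddle point S6, O8, C9, C7 and C3 form a ring of five atoms.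

Every barrier is taken from the reactant at its lowest located minimum; no structure was relaxed in a solvent model: each such model acts on the gas-phase geometries as they are; all barriers rest on electronic energies from B3LYP-D3(BJ)/def2-SVP. In the gas phase this step's barrier is 34.8 kcal/mol; in a conductor-like polarizable continuum model of acetonitrile it is 31.6 kcal/mol: the change of medium shifts the barrier by -3.2 kcal/mol. Looking at all 96 counted steps of this class, the shift of the barrier has -3.2 kcal/mol as its median and -4.4 kcal/mol to -2.5 kcal/mol as the span of eight in ten; this step is one of the counted; it lies within that span. If a further step of this class is in question, to get the barrier in the conductor-like model of acetonitrile, take 3.2 kcal/mol off the one in the gas phase, plus or minus 1.2 kcal/mol, the farthest that the span runs from its median; no error of a continuum model is in that margin, only the spread of the shift. For the step at hand, 34.8 kcal/mol less 3.2 kcal/mol gives 31.6 kcal/mol, the very value computed in the conductor-like model of acetonitrile, to the tenth; the barrier in the gas phase, left as it is, lies 3.2 kcal/mol from the value computed in the conductor-like model of acetonitrile.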